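The step is drawn as `C1[C@H](N)C[C@@H](CN1c1nc(Nc2c[c:9]c(N(C[CH:7]=[CH2:2])C(=O)c3ccc(Cl)cc3)c(O)c2)nc(n1)N1[C@H]([C@H](CC1)O)CN)N>>C1[C@H](O)[C@H](CN)N(c2nc(Nc3c[c:9]4c(N(C(c5ccc(cc5)Cl)=O)C[CH:7][CH2:2]4)c(c3)O)nc(N3C[C@H](C[C@H](C3)N)N)n2)C1`. In the reactant, C9 is the radical carbon of the benzene ring that bears the hydroxyl group. One ring neighbour of C9 carries the amide nitrogen, and that nitrogen bears a chlorobenzoyl group and an allyl group, whose terminal methylene carbon is C2 and whose internal carbon is C7. The hydroxyl group stands on the next ring carbon beyond that neighbour. The other ring neighbour of C9 carries only hydrogen, and the carbon beyond it holds the amino link to the triazine ring. Read left to right, the step is a six-membered ring closure by an aryl radical on an allyl group. As drawn, C2-C9 forms, C2-C7 turns into a single bond, and no bond breaks. The new ring in the product holds C9, C2, C7, a methylene carbon, the amide nitrogen and the aryl carbon bonded to that nitrogen, and the unpaired electron is drawn on C7. How close are C2 and C9 at the saddle, and how much has the double bond between C2 and C7 stretched there? The computed structure has C2-C9 at 2.33 Å at the transition state and C2-C7 at 1.35 Å at the saddle. Beside that stand C2-C7 at 1.32 Å at the start of the path and C2-C7 at 1.49 Å at the product end of the path. The new bond appears as C2-C9 at 1.51 Å at the path's end. How high is the climb to the transition state, and where does the step finish? For the energies, barriers start from the minimum on the reactant side, as gas-phase electronic energy. Both geometries and energies were produced by a neural network potential named OrbMol v2. The closure has a barrier that comes to 5.1 kcal/mol. The balance of the step is a -38.4 kcal/mol reaction energy between the path's two minima. A single initial conformer lies behind the barrier. The potential mimics ωB97M-V with def2-TZVPD.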